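This case is best discussed from its two partners as drawn. In the azide `[N-:1]=[N+:3]=[N:9]c1ccc(F)cc1`, N9 carries the fluorophenyl ring, N3 stands in the middle of the nitrogen chain, and N1 is the end of that chain, with no substituent on it. As drawn, N3 bears a formal positive charge and N1 a formal negative charge. In the alkyne `[CH:8]#[C:2]c1ccco1`, C2 and C8 are joined by the triple bond; C2 carries the furan ring, while C8 carries a hydrogen atom alone. The reaction as drawn is `Fc1ccc([N:9]=[N+:3]=[N-:1])cc1.c1coc([C:2]#[CH:8])c1>>Fc1ccc(-[n:9]2[n:3][n:1][cH:8][c:2]2-c2ccco2)cc1`.

As drawn, from left to right, this step is a 1,3-dipolar cycloaddition of an azide to an alkyne.

Two bonds form. N9-C2 joins the nitrogen bearing the fluorophenyl ring to the carbon bearing the furan ring, and N1-C8 joins the unsubstituted nitrogen end to the hydrogen-bearing carbon. The product `Fc1ccc(-[n:9]2[n:3][n:1][cH:8][c:2]2-c2ccco2)cc1` holds a five-membered ring with three nitrogen atoms and two carbon atoms. In that ring, N9 bears the fluorophenyl ring, its neighbour C2 bears the furan ring, C8 keeps its hydrogen atom, and N1 and N3 carry no substituent. The drawing gives the connectivity alone; the position of the transition state, its height and the timing of the two new bonds are matters for the calculation.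

Unless the sentence names something else, read every energy as electronic energy at B3LYP-D3(BJ)/def2-SVP in the gas phase and every barrier as measured from the complex of the two partners. The charges are IAO charges and the bond orders are of Wiberg's kind, in the IAO basis.

For the atom pairs N1 and C8 and N9 and C2, the point at 26% of the stretch of the path in which the bonds change has an electronic energy at B3LYP-D3(BJ)/def2-SVP in the gas phase of 20.4 kcal/mol above the complex of the two partners, with 2.34 Å for N9-C2 (bond order 0.20), 2.06 Å for N1-C8 (0.35).

Where does the transition state lie? The transition state is reached at 27% of the stretch of the path in which the bonds change. Judged by how far the bond changes have come at the transition state, 22% on average (under 40% early, over 60% late), the transition state is early; the per cent of the stretch says where it lies on the way, which is another measure.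

How high does the transition state stand? The climb comes out as a 20.4 kcal/mol barrier in electronic energy above the complex of the two partners at B3LYP-D3(BJ)/def2-SVP in the gas phase. Beside it stands a 25.0 kcal/mol barrier in electronic energy above the complex of the two partners at ωB97M-V/def2-TZVP//B3LYP-D3(BJ)/def2-SVP in the gas phase.

Do N1-C8 and N9-C2 change together or one after the other? Along the path N1-C8 changes before N9-C2. In the calculation, N1-C8 is half changed at 43% of the stretch of the path in which the bonds change, and N9-C2 is half changed at 63% of that stretch. The path has a single stage.

Past the transition state, the same atoms remain the ones to read. On N9-C2 and N1-C8, the point at 76% of the stretch of the path in which the bonds change has an electronic energy at B3LYP-D3(BJ)/def2-SVP in the gas phase of 18.9 kcal/mol below the complex of the two partners, with 1.83 Å for N9-C2 (bond order 0.80), 1.41 Å for N1-C8 (1.19).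

The path goes on beyond the point at 76% of that stretch: the energy there is still 43.4 kcal/mol above the minimum at the product end of the path. The calculation gives a reaction energy of -62.3 kcal/mol in electronic energy between the minima at the two ends of the path at B3LYP-D3(BJ)/def2-SVP in the gas phase.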